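I start with what is drawn. The reactant is `C/[CH:5]=[CH:7]/[CH2:12][O:9][c:13]1[cH:1][cH:8][c:6](C#N)[cH:3][cH:11]1`. O9 links the ring carbon C13 to the methylene C12. C12 is bonded to C7, and C7 is double-bonded to C5, which carries a methyl group. C1 is the ring carbon next to C13. The cyano group sits on C6, opposite C13 in the ring. The product is `C=C[C@@H](C)[C@@H]1C=C(C#N)C=CC1=O`.

I commit to the bond changes. C1-C5 forms. O9-C12 breaks. C13-O9 rises to a double bond, and C12-C7 rises to a double bond. C7-C5 drops to a single bond. At the transition state six of the labelled atoms form a ring, in a chair shape. C1 ends up tetrahedral, and the benzene ring becomes a cyclohexadienone.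

What would one expect for the height? The forecaster reasoned that the chair is the easy arrangement for the methyl group on C5, so that the barrier should be the normal one for this kind of ether. It reasoned that the ring has to give up its cyclic delocalisation as the new bond forms. The cyano group was expected to add something to the cost, with partial compensation from conjugation to the developing carbonyl.

And the energy balance? The forecaster thought that the cost to the ring would be repaid by the new carbonyl, the new carbon-carbon bond and the conjugated cyano group. It expected the change from an internal to a terminal alkene to count against this. The dienone should then lie somewhat below the ether.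

Now I need a convention: unless something else is named, an energy here is an electronic energy at ωB97M-V/def2-TZVP on geometries from B3LYP-D3(BJ)/def2-SVP in the gas phase, and a barrier is counted from the reactant at its lowest located minimum. For this saddle point I get a barrier in electronic energy above the reactant at its lowest located minimum at ωB97M-V/def2-TZVP//B3LYP-D3(BJ)/def2-SVP in the gas phase that comes to 40.8 kcal/mol. The blind forecast of 33.0 kcal/mol for the barrier in electronic energy above the reactant at its lowest located minimum at ωB97M-V/def2-TZVP//B3LYP-D3(BJ)/def2-SVP in the gas phase came out 7.8 kcal/mol too low. On the balance between the two sides, the blind forecast of -5.0 kcal/mol for the reaction energy in electronic energy between the separate, relaxed molecules of the two sides at ωB97M-V/def2-TZVP//B3LYP-D3(BJ)/def2-SVP in the gas phase came out 18.1 kcal/mol too low.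

Next I change the kind of energy, one step at a time. With zero-point energy, going from electronic energy to electronic energy with zero-point energy at B3LYP-D3(BJ)/def2-SVP in the gas phase lowers the barrier, counted from the reactant at its lowest located minimum, by 1.7 kcal/mol. Then the enthalpy: going from electronic energy to enthalpy at B3LYP-D3(BJ)/def2-SVP in the gas phase lowers the barrier, counted from the reactant at its lowest located minimum, by 2.0 kcal/mol. The harmonic free energy yields a barrier in free energy (harmonic, 1 atm) above the reactant at its lowest located minimum at ωB97M-V/def2-TZVP//B3LYP-D3(BJ)/def2-SVP in the gas phase that comes to 40.1 kcal/mol. The treatment of low modes after Grimme places each vibration's entropy between that of a harmonic oscillator and that of a free rotor, closer to the rotor the softer the vibration, while zero-point energy and enthalpy stay harmonic. Treated that way, I find a barrier in free energy (low modes after Grimme, 1 atm) above the reactant at its lowest located minimum at ωB97M-V/def2-TZVP//B3LYP-D3(BJ)/def2-SVP in the gas phase that comes to 39.7 kcal/mol. With the other standard state the same treatment has a barrier in free energy (low modes after Grimme, 1 M) above the reactant at its lowest located minimum at ωB97M-V/def2-TZVP//B3LYP-D3(BJ)/def2-SVP in the gas phase that comes to 39.7 kcal/mol.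

Last, I keep the geometries and change the level: with the saddle point and the minima on both sides kept as optimised at B3LYP-D3(BJ)/def2-SVP, the barrier in electronic energy above the reactant at its lowest located minimum in the gas phase comes to 34.9 kcal/mol at B3LYP-D3(BJ)/def2-SVP, 37.7 kcal/mol at B3LYP/6-31G(d), 42.4 kcal/mol at M06-2X/def2-TZVP, 36.8 kcal/mol at PBE0-D3(BJ)/def2-TZVP and 40.8 kcal/mol at ωB97M-V/def2-TZVP.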